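The bonds that have to break in `N#C[C:8]1=[C:2](C#N)[C@H:10]2[CH2:9][CH2:7][C@@H:1]1[CH:11]=[C:5]2C(=O)C(F)(F)F>>N#C[c:8]1[c:2](C#N)[cH:10][c:5](C(=O)C(F)(F)F)[cH:11][cH:1]1.[CH2:9]=[CH2:7]` are C10-C9 and C1-C7. The step drawn here, read from left to right, is a retro-Diels-Alder loss of an alkene from a bicyclooctadiene to an arene. The reactant, `N#C[C:2]1=[C:8](C#N)[C@H:1]2[CH:11]=[C:5](C(=O)C(F)(F)F)[C@@H:10]1[CH2:9][CH2:7]2`, is a bicyclic molecule whose two bridgehead carbons, C10 and C1, are linked by three two-carbon bridges: C9 and C7, C2 and C8, C5 and C11. Each bridgehead carries one hydrogen and is a stereocentre as drawn. The bridge of C2 and C8 is a double bond with a cyano group on each carbon. The bridge of C5 and C11 is a second double bond, with a trifluoroacetyl group on C5 and a hydrogen on C11. The third bridge, C9 and C7, is saturated and consists of two methylene groups. With C10-C9 and C1-C7 gone, this bridge leaves as ethene, `[CH2:9]=[CH2:7]`, and C7-C9 rises to a double bond. No bond forms between atoms that are apart in the reactant. The other product, `N#C[c:8]1[cH:1][cH:11][c:5](C(=O)C(F)(F)F)[cH:10][c:2]1C#N`, is a benzene derivative whose ring consists of C8, C2, C10, C5, C11 and C1. In that ring, C10-C2, C10-C5, C8-C1 and C1-C11, single bonds in the reactant, gain double-bond character, while C2-C8 and C11-C5, drawn double in the reactant, are now ring bonds of the arene. C10 and C1 each have four neighbours in the reactant and three in the product. The two reaction energies told here are taken between the separate, relaxed molecules of the two sides, as the product side's energy less the reactant side's; a single level serves throughout, B3LYP-D3(BJ)/def2-SVP in the gas phase, for geometries and harmonic frequencies too; in this class one molecule becomes two. In electronic energy the reaction energy is 7.9 kcal/mol, with zero-point energy 3.0 kcal/mol: this step's correction comes to -4.9 kcal/mol. Splitting one molecule into two turns some vibrations into free motion; each vibration holds zero-point energy even at absolute zero, and the product side carries less of that energy. Over all 8,144 computed steps in which one molecule becomes two, whatever their class, none larger than 24 non-hydrogen atoms, -3.8 kcal/mol is the median correction, and from -5.0 kcal/mol to -2.4 kcal/mol lie four in five; a step of an unknown class can go by this: take 3.8 kcal/mol off its electronic reaction energy, give or take 1.4 kcal/mol. -4.4 kcal/mol is the median correction of 149 counted steps of this one class; four in five of them lie from -4.9 kcal/mol to -3.6 kcal/mol; this step's own correction lies at the lower end of that range. The reaction energy with zero-point energy of a further step of this class is estimated by its electronic reaction energy less 4.4 kcal/mol, the margin being 0.8 kcal/mol, as far as that range reaches from the median; the margins told here describe the correction's spread, not the reaction energy's accuracy. Worked on this step, the rule by the count of molecules gives 4.1 kcal/mol; computed: 3.0 kcal/mol; 1.1 kcal/mol apart, inside the count's margin of 1.4 kcal/mol. The class's rule on this step: 7.9 kcal/mol less 4.4 kcal/mol gives 3.5 kcal/mol, 0.5 kcal/mol from the computed 3.0 kcal/mol, inside the class's margin of 0.8 kcal/mol; the nearer estimate is the class's.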